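The forecaster pictured a six-atom array on seeing the two structures. Here they stand: `Fc1ccc(/[CH:3]=[CH:8]/[CH2:5][S:1][C:7]#[N:2])cc1>>Fc1ccc([C@@H:3]([N:2]=[C:7]=[S:1])[CH:8]=[CH2:5])cc1`. On the left, S1 sits on C5, the end of the allyl fragment C5, C8, C3, and S1 also carries C7, the carbon of the cyano group, with N2 at the far end. C3 carries the para-fluorophenyl ring. On the right, N2 sits on C3, so N2-C3 forms and S1-C5 breaks in the same step. The step drawn here, read from left to right, is a [3,3]-sigmatropic rearrangement of an allylic cyanate or thiocyanate to an isocyanate or isothiocyanate.

The forecaster reasoned that the ring on C3 would stabilise partial positive character at the allyl ends. It reasoned that sulfur should depart easily and that the breaking bond could stretch at small cost. The forecaster concluded that these two points would keep the barrier down. The forecaster reasoned that the long sulfur-carbon bond would stretch well past its normal length. It expected the forming N2-C3 contact to sit at a shorter distance than S1-C5. The forecaster expected both bonds to stand about midway between their end points, which would put the transition state central on the path.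

Now to the calculated structures. The search for the top of the path ends at a saddle point with a single imaginary frequency of 215i cm-1. The path runs in one stage.

How high is the climb? Here the level is ωB97M-V/def2-TZVP//B3LYP-D3(BJ)/def2-SVP in the gas phase, energies are told in free energy (harmonic, 1 atm) and a barrier is measured from the reactant at its lowest located minimum, save where something else is named. The step as a whole carries a reaction energy of -0.6 kcal/mol in free energy (harmonic, 1 atm) between the reactant and the product, each at its lowest located minimum at ωB97M-V/def2-TZVP//B3LYP-D3(BJ)/def2-SVP in the gas phase. The climb itself is a barrier that comes to 26.5 kcal/mol in free energy (harmonic, 1 atm) above the reactant at its lowest located minimum at ωB97M-V/def2-TZVP//B3LYP-D3(BJ)/def2-SVP in the gas phase. The blind forecast of 24.0 kcal/mol for the barrier in free energy (harmonic, 1 atm) above the reactant at its lowest located minimum at ωB97M-V/def2-TZVP//B3LYP-D3(BJ)/def2-SVP in the gas phase turned out 2.5 kcal/mol too low.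

How far apart are the reacting atoms at the top? The bond that breaks begins as S1-C5 at 1.88 Å at the reactant end of the path. The saddle point has S1-C5 at 2.84 Å at the transition state; the forecast of 2.45 Å for S1-C5 turned out 0.39 Å too short. The new bond ends as N2-C3 at 1.44 Å at the product end of the path. At the saddle point the optimised structure has N2-C3 at 2.12 Å at the transition state. The forecast of 2.25 Å for N2-C3 turned out 0.13 Å too long, which counts as a hit.

The drawing also asks for changes along the rest of the chain. C5-C8 rises to a double bond and C8-C3 drops to a single bond, while N2-C7 goes from a triple to a double bond and C7-S1 rises to a double bond. Bond orders are Wiberg bond orders in the IAO basis and charges are IAO charges, at B3LYP-D3(BJ)/def2-SVP. The allyl part shows C5-C8 with a bond order of 1.67 at the transition state and C8-C3 with a bond order of 1.28. The cyano part shows N2-C7 with a bond order of 2.35 and C7-S1 with a bond order of 1.57. Sulfur carries 0.22 e on S1 at the reactant end of the path, and the saddle point puts -0.05 e on S1 at the transition state. Nitrogen has -0.23 e on N2 at the reactant end of the path, and then -0.33 e on N2 at the transition state.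

How far has each of the two main bonds come at that point? The new link stands as N2-C3 with a bond order of 0.32, and the old one as S1-C5 with a bond order of 0.19. N2-C3 has covered 32% of the way to its product bond order, and S1-C5 has covered 79% of the way to its product bond order. Against the forecast that both bonds would stand about midway, this measure puts S1-C5 past midway and N2-C3 short of it. N2-C3 makes up 71% of the stretching of the two forming and breaking bonds in the imaginary mode, and S1-C5 makes up 29% of the stretching of the two forming and breaking bonds in the imaginary mode. On average the two forming and breaking bonds stand at 56% of their change in bond order at the transition state. On the look of the saddle point, the blind forecast that the transition state would be central holds: the saddle point is central.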